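`C[O:7]/[CH:8]=N\[C:2](N)=[CH:9]\C`

A methoxy group sits on C8 through O7, an amino group on C2 and a methyl group on C9 in the reaction `C[O:7]/[CH:8]=N\[C:2](N)=[CH:9]\C>>C[O:7][CH:9](C)[C:2]1(N)N=[CH:8]1`. This step is classed by the bonds that change in it: a carbon-carbon bond forms, a carbon-oxygen bond forms, a carbon-oxygen bond breaks and a carbon-carbon double bond becomes a single bond; the other members are steps that start from one molecule, taken from a public data set and computed anew, that share this pattern. In the steps of one class the same bonds change and the same ones share an atom; the members have at most 10 non-hydrogen atoms. The reactant is an open chain in which C8 carries one hydrogen besides O7 and is doubly bonded to a nitrogen atom. That nitrogen is singly bonded to C2, and C2 is doubly bonded to C9, which carries one hydrogen besides its methyl group. C2 bears no hydrogen of its own. O7 has a methyl group as its second substituent and is the one heteroatom among the four reacting atoms. The bond C8-O7 breaks, and O7 passes to C9, where the new bond C9-O7 forms. The new bond C2-C8 forms between the two carbon atoms that the chain nitrogen links in the reactant, and C2-C9 drops to a single bond. At the saddle point C2, C8, O7 and C9 form a ring of four atoms. The product holds a three-membered ring of C2, C8 and the nitrogen atom. On this ring C2 now bears the amino group and C9, C8 bears hydrogen and no oxygen, and C9 outside the ring bears hydrogen, methyl and the methoxy group. Both barriers are electronic energies in the gas phase, counted from the minimum at the reactant end of the path, on geometries from B3LYP-D3(BJ)/def2-SVP. -1.7 kcal/mol: by so much this step's barrier moves from B3LYP-D3(BJ)/def2-SVP, 94.3 kcal/mol, to ωB97M-V/def2-TZVP, 92.6 kcal/mol. Among the 125 steps of its class computed alike the median move is +0.1 kcal/mol; between -1.9 kcal/mol and +3.1 kcal/mol lie eight of ten: this step lies inside that span. A small median move, +0.1 kcal/mol: the allowance is what to mind; what carries over to a next step computed alike is the barrier at B3LYP-D3(BJ)/def2-SVP plus the class's median, with an allowance of 3.0 kcal/mol, as an estimate of the barrier at ωB97M-V/def2-TZVP: of the steps counted, eight of ten or more bear that out. With nothing added this step's barriers at B3LYP-D3(BJ)/def2-SVP and at ωB97M-V/def2-TZVP lie 1.7 kcal/mol apart; with the median added the sum reads 94.4 kcal/mol and misses by 1.8 kcal/mol: within the allowance; on this step the median added makes the miss larger, not smaller. This step is one of the 125 steps counted.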